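`CCO[C@H:2]1[C:9](=O)[C:4](C)=[C:6]1C`

A: The one bond that has to break is C9-C2 in `CCO[C@H:2]1[C:9](=O)[C:4](C)=[C:6]1C>>CCO/[CH:2]=[C:6](\C)[C:4](C)=[C:9]=O`, and no bond forms between atoms that were unbonded.

B: One broken link, then. What happens to the other three ring bonds?

A: All three change order. C9-C4 rises to a double bond, C6-C2 rises to a double bond, and C4-C6 drops to a single bond.

B: Read the reactant for me. Which atoms make up the ring?

A: It is a four-membered ring of C2, C9, C4 and C6. C9 is the carbonyl carbon, C2 carries the ethoxy group and a hydrogen, and C4 and C6 each carry a methyl group and share the ring double bond.

B: Is C2 the stereocentre in the drawing?

A: Yes, it is the only one. In the product C2 is a doubly bonded carbon that keeps its hydrogen and its ethoxy group, and the stereocentre is gone.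

B: What does the product look like, atom by atom?

A: It is an open chain. C9 is a ketene carbon, doubly bonded to its oxygen and to C4, and C4 keeps its methyl group. A single bond joins C4 to C6, and C6 is doubly bonded to C2.

B: Does the drawing fix the geometry of that double bond?

A: It does. Across C2-C6 the ethoxy group stands cis to the methyl group on C6 and trans to C4.

B: Does anything join or leave?

A: Nothing does: reactant and product are isomers.

B: How high is the pass, then?

A: Each number in a solvent rests on single points at the gas-phase geometries, in electronic energy at B3LYP-D3(BJ)/def2-SVP, and is set against the gas phase; the barrier is counted from the minimum at the reactant end of the path; up to 0.5 kcal/mol counts as about the same. The calculation gives the ring opening a barrier of 24.0 kcal/mol in the gas phase.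

B: The conductor-like model raises the barrier by 1.1 kcal/mol in acetonitrile and raises it by 0.6 kcal/mol in toluene.

A: SMD raises the barrier by 1.5 kcal/mol in acetonitrile and raises it by 1.1 kcal/mol in toluene.

B: Which of the two continuum models is used, the conductor-like one or SMD, moves the barrier by no more than 0.5 kcal/mol for either solvent.

A: The charges are IAO charges.

B: The labelled atoms are C2, the ring carbon bearing the ethoxy group, C9, the carbonyl carbon, and C4 and C6, the two ring carbons bearing methyl groups; at them C9-C2 breaks, C9-C4 and C6-C2 each rise to a double bond, and C4-C6 drops to a single bond.

A: The labelled atoms bear about as much charge, whatever its sign, at the transition state as at the reactant end of the path.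

B: In every 100 steps computed alike whose labelled atoms bear about as much charge, signs aside, at the transition state, acetonitrile in the conductor-like model lowers the barrier in 48, raises it in 17 and leaves it about the same in 35: this step belongs to the 17 with the higher barrier; in SMD acetonitrile raises this step's barrier.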